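`FC(F)(F)C[C@@:9]1([Cl:2])[N:6]=[N:8]1`

What exactly changes in this molecule, bond by bond, when it gives up its two nitrogen atoms?

Start with what sits on the reacting carbon, C9, in the drawing: `FC(F)(F)C[C@@:9]1([Cl:2])[N:6]=[N:8]1>>FC(F)(F)C[C:9][Cl:2].[N:6]#[N:8]`. As drawn, from left to right, this step is a loss of dinitrogen from a diazirine to a carbene.

Let us go through the left side slowly, counting the neighbours of each atom. C9 carries four bonds: one to the chlorine atom Cl2, one to a methylene group, and one each to the nitrogen atoms N6 and N8. It bears no hydrogen. The methylene group has two hydrogens, and its remaining neighbour is a carbon with three fluorines. The trifluoromethyl group therefore stands one atom away from C9 and has no bond to it.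

Now the ring. C9, N6 and N8 make a three-membered ring, and N6 and N8 are joined to each other by a double bond. Each nitrogen carries its two ring bonds and nothing else. The drawing places no formal charge on any atom, and the chlorine and the side chain share the one ring carbon.

Next, read the right side against the left. Two bonds break, C9-N6 and C9-N8, and the ring is gone. N6-N8 rises to a triple bond. Two separate molecules now stand where one stood: dinitrogen, made of N6 and N8 alone, and an open chain in which C9 has two neighbours, Cl2 and the methylene carbon. The carbon-fluorine and carbon-hydrogen bonds are drawn alike on both sides.

Both barriers count from the reactant at its lowest located minimum, at B3LYP-D3(BJ)/def2-SVP, with geometries and harmonic frequencies of that level, as an ideal gas at 298.15 K and 1 atm; in this class one molecule passes through the saddle point. A Gibbs free energy of activation adds to the electronic barrier the changes in zero-point energy, thermal enthalpy and, times minus the temperature, entropy. The barrier goes from 34.8 kcal/mol in electronic energy to 32.6 kcal/mol in free energy: by -2.2 kcal/mol. One molecule keeps its translation and nearly all its rotation: the entropy term alone comes to -0.1 kcal/mol. Over 53 counted reactions of the class: a median of -2.1 kcal/mol, -2.8 kcal/mol to -1.3 kcal/mol for four in five; here it lies inside that range. Among these reactions a correction of -2.1 kcal/mol brought the electronic barrier to the one in free energy, within a margin of 0.8 kcal/mol, in at least four cases in five. Here: 34.8 kcal/mol less 2.1 kcal/mol leaves 32.7 kcal/mol, against 32.6 kcal/mol computed: 0.1 kcal/mol apart, inside the margin.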